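`[CH3:10][c:2]1nc[cH:5][n:6]1-[c:9]1[cH:7]c(c(C(=O)N=C(N)N)c[c:3]1S(=[O:8])(C)=O)C`

The part that moves is the bond N6-C9, which ties a nitrogen of the imidazole ring to a carbon of the benzene ring. Here is the molecule, for you to keep beside this note: `[CH3:10][c:2]1nc[cH:5][n:6]1-[c:9]1[cH:7]c(c(C(=O)N=C(N)N)c[c:3]1S(=[O:8])(C)=O)C`

The motion is the passage of two linked aromatic rings through a common plane. Further round the benzene ring sit a methyl group and a carbonyl guanidine side chain, and you can treat both as bystanders here. Of the four atoms beside the axis, C2 bears a methyl group, C5 bears a hydrogen, C3 bears a sulfonyl group and C7 bears a hydrogen. Both geometries and energies were taken from OrbMol v2 (a neural network potential).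

The forecaster, working from the drawing alone, began with the crowding on both sides of the bond and pictured a strongly twisted start, with the sulfonyl and the methyl keeping apart and too little conjugation between an electron-poor benzene and the imidazole nitrogen to hold the rings flat. The forecaster held back from the fullest possible twist, reasoning that a sulfonyl oxygen such as O8 could lean toward the acidic H5 or the methyl hydrogen H10 and tilt the rings a little. The forecaster judged this passage the easier route, since it paired methyl with H7 and H5 with the sulfonyl, trading one severe clash for a pair of moderate ones. The forecaster also counted on relief from the imidazole ring, which splays its substituents outward, from a methyl that could turn a gap toward H7, and from a sulfonyl that could turn an oxygen toward H5, with both exocyclic bonds bending along the way. Even so, the forecaster reckoned that both contacts had to be paid for at once and that the conjugation won back in the flat form was modest. That placed the barrier, in the forecaster's mind, above a single ortho clash and well short of a locked axis.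

Now to what the calculation found. The potential approximates ωB97M-V with def2-TZVPD. At the top C2 faces C7 and C5 faces C3. The twist of one ring against the other reads 5° at the top, against about 70° at the outset and about 85° at the finish. The guess for the twist at the start, 74°, lay about 4° too wide. The torsion C2-N6-C9-C3 measures 176° at the top. Both contacts from the forecaster's reckoning can be read from the geometry. Where C2 passes C7, the nearest approach is H10···H7 at 1.92 Å, and where C5 passes C3, the nearest approach is H5···O8 at 1.98 Å. For the bending the forecaster pictured, here are the figures. At the outset N6-C9 is 1.42 Å, at the top 1.43 Å, at the finish 1.42 Å. The angle C2-N6-C9 is 125° at the outset, 129° at the top and 127° at the finish.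

The energy comes next. The measure is gas-phase electronic energy, from the starting form. The turn has to clear a barrier of 16.4 kcal/mol. The path started from one initial conformer. On the barrier the forecaster said 11.0 kcal/mol, which is 5.4 kcal/mol too low. The end lies at 0.6 kcal/mol against the start, which counts as level. Only this passage was computed, not the one that brings C2 past C3.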